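`C[C:9]1(C)[C:5](=O)[O:4][C@@H:3]1C(F)(F)F`

Let us put the molecule on the board and read it atom by atom. We have a four-membered ring built from C9, C5, O4 and C3. C9 carries two methyl groups and no hydrogen. C5 is a carbonyl carbon, with its carbonyl oxygen outside the ring, and it is bonded to C9 and to the ring oxygen O4. O4 is bonded to C3. C3 carries one hydrogen and the trifluoromethyl group, and it is bonded back to C9. The two methyl groups and the trifluoromethyl group therefore sit on neighbouring ring carbons, with the carbonyl carbon and the ring oxygen making up the other side of the ring.

Here is the step as drawn: `C[C:9]1(C)[C:5](=O)[O:4][C@@H:3]1C(F)(F)F>>C[C:9](C)=[C:5]=O.FC(F)(F)[CH:3]=[O:4]`. As drawn, from left to right, this step is a [2+2] cycloreversion of a beta-lactone to a ketene and a carbonyl compound.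

Reading the two sides against each other, we can see what has to happen to the ring. C9-C3 breaks. O4-C5 breaks. C9-C5 rises to a double bond, and this gives `C[C:9](C)=[C:5]=O`, with the two methyl groups still on C9. C3-O4 rises to a double bond, and this gives `[O:4]=[CH:3]C(F)(F)F`, with the hydrogen and the trifluoromethyl group still on C3. One ring becomes two separate molecules.

Three things are open. Where along the path does the transition state lie? How high is it? And do O4-C5 and C9-C3 change together or one after the other?

We fix our terms now. The level is B3LYP-D3(BJ)/def2-SVP in the gas phase and the energies are given in electronic energy, unless something else is named; a barrier is counted from the minimum at the reactant end of the path. Bond orders are Wiberg bond orders in the IAO basis.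

We start near the beginning of the stretch and look at the two ring bonds that have to go. At 1% of the stretch of the path in which the bonds change the electronic energy at B3LYP-D3(BJ)/def2-SVP in the gas phase is 16.1 kcal/mol above the minimum at the reactant end of the path, with C9-C3 at 1.56 Å (bond order 0.93), O4-C5 at 1.41 Å (0.94).

Now we move to the top of the climb, and the same two ring bonds are what we want to read there. In the calculation, the transition state lies at 61% of the stretch of the path in which the bonds change. At 61% of the stretch of the path in which the bonds change the electronic energy at B3LYP-D3(BJ)/def2-SVP in the gas phase is 58.7 kcal/mol above the minimum at the reactant end of the path, with C9-C3 at 1.95 Å (bond order 0.48), O4-C5 at 2.22 Å (0.20).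

How high is that saddle point? The calculation gives the step a barrier in electronic energy above the minimum at the reactant end of the path at B3LYP-D3(BJ)/def2-SVP in the gas phase that comes to 58.7 kcal/mol. Right beside it stands a barrier in electronic energy above the minimum at the reactant end of the path at ωB97M-V/def2-TZVP//B3LYP-D3(BJ)/def2-SVP in the gas phase that comes to 61.1 kcal/mol. Judged by how far the bond changes have come, the transition state is late.

Now the two breaking bonds side by side. Along the path the bonds change in one stage. At the transition state, O4-C5 is further along than C9-C3. O4-C5 is half changed at 40% of the stretch of the path in which the bonds change, and C9-C3 is half changed at 60% of that stretch.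

Next we cross to the other side of the saddle point and keep our eyes on the same two ring bonds and on the energy. At 97% of the stretch of the path in which the bonds change the electronic energy at B3LYP-D3(BJ)/def2-SVP in the gas phase is 43.9 kcal/mol above the minimum at the reactant end of the path, with C9-C3 at 2.44 Å (bond order 0.11), O4-C5 at 2.64 Å (0.03). At 97% of that stretch the path is not yet at its end: the energy there lies 10.4 kcal/mol above the minimum at the product end of the path. The step as a whole carries a 33.5 kcal/mol reaction energy in electronic energy between the minima at the two ends of the path at B3LYP-D3(BJ)/def2-SVP in the gas phase.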